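`Fc1ccccc1[C@@H:5]([CH:1]=[CH2:6])[S:9][C:2]#[N:7]`

The ring of six atoms in which the bonds change, C5, S9, C2, N7, C6 and C1, can be traced in the labelled reaction `Fc1ccccc1[C@@H:5]([CH:1]=[CH2:6])[S:9][C:2]#[N:7]>>Fc1ccccc1/[CH:5]=[CH:1]/[CH2:6][N:7]=[C:2]=[S:9]`. The reactant is a thiocyanate: S9 is bonded to C5 and to the cyano carbon C2, and C2 is triply bonded to the terminal nitrogen N7. C5 is a stereogenic carbon with one hydrogen, and it bears a phenyl ring with a fluorine at the position ortho to C5. C5 also carries a vinyl group, whose internal carbon is C1 and whose terminal methylene carbon is C6. In the reaction, N7-C6 forms and S9-C5 breaks. Within the carbon part of the ring, C1-C6 drops to a single bond and C5-C1 rises to a double bond. Within the part that holds sulfur and nitrogen, C2-S9 rises to a double bond and N7-C2 goes from triple to double. The product is an isothiocyanate: C6 now bears N7, and C5, no longer stereogenic, bears the fluorophenyl ring on an (E) double bond.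

35 reactions that we have computed ourselves make up a card (the numbers of one class's reactions, counted together) of this reaction's class: each is, as drawn, a [3,3]-sigmatropic rearrangement of an allylic cyanate or thiocyanate to an isocyanate or isothiocyanate; without exception they start from an allyl thiocyanate; the card takes, of each reaction, the path that forms the new stereogenic double bond in the (E) form. The setting: electronic energy, ωB97M-V/def2-TZVP//B3LYP-D3(BJ)/def2-SVP, the gas phase; a barrier is measured from the minimum at the reactant end of the path. Eight of ten barriers of the card lie between 22.5 kcal/mol and 25.4 kcal/mol; the median is 22.8 kcal/mol. On its own members, one left out at a time, the card's estimate errs by 1.0 kcal/mol on the mean and stays within two kcal/mol for 74% of them. Estimated from the other members alone, this reaction's barrier is 22.8 kcal/mol. This reaction's calculated barrier is 22.5 kcal/mol. The range of eight in ten of the card's barriers has this one at its lower edge, within 0.1 kcal/mol of that end. The estimate missed by 0.3 kcal/mol, too high; that is smaller than the card's mean error of 1.0 kcal/mol. At the saddle point, for N7-C6 eight of ten of the card's reactions have 2.16 Å to 2.25 Å, the card estimates 2.24 Å, and the calculation gives 2.25 Å; for S9-C5 eight of ten of the card's reactions have 2.60 Å to 2.69 Å, the card estimates 2.65 Å, and the calculation gives 2.68 Å.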